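`FC(F)(F)[C:1]1=[CH:9][C@@H:6](c2ccccc2)[O:2]1`

How does the group on C6 change the barrier when this small ring opens, and what else changes along with it?

Let us begin with the drawing and take it slowly. Take the phenyl member, `FC(F)(F)[C:1]1=[CH:9][C@@H:6](c2ccccc2)[O:2]1`. Its ring has four atoms: C1, C9, C6 and O2. C1 carries the trifluoromethyl group and a double bond to C9. C6 carries the phenyl group and one hydrogen, and O2 bridges C6 and C1. The varied group therefore stands directly on a carbon of the bond that is going to break.

Now the step as drawn: `FC(F)(F)[C:1]1=[CH:9][C@@H:6](c2ccccc2)[O:2]1>>FC(F)(F)[C:1](/[CH:9]=[CH:6]/c1ccccc1)=[O:2]`. O2-C6 breaks, and the ring opens to a chain. O2-C1 rises to a double bond, C9-C6 rises to a double bond, and C1-C9 drops to a single bond. No new sigma link is made anywhere, and the trifluoromethyl group stays on C1 throughout.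

The other four members share this ring and this change. They are the ethyl member `CC[C@H:6]1[CH:9]=[C:1](C(F)(F)F)[O:2]1`, the fluoro member `F[C@@H:6]1[CH:9]=[C:1](C(F)(F)F)[O:2]1`, the methoxy member `CO[C@@H:6]1[CH:9]=[C:1](C(F)(F)F)[O:2]1` and the cyano member `N#C[C@@H:6]1[CH:9]=[C:1](C(F)(F)F)[O:2]1`. What differs is the group on C6, and we can sort the members by the atom bound there. The phenyl, ethyl and cyano groups all attach through carbon: a ring carbon in the phenyl group, a saturated carbon in the ethyl group, and a carbon with a triple bond to nitrogen in the cyano group. The methoxy group attaches through oxygen, so that C6 is bonded to two oxygens in that ring. The fluoro member has a fluorine on C6.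

So there are two questions to put to the calculation. How high is each climb, and does the sorting by attached atom show up in it?

For the energies that come now, the level is ωB97M-V/def2-TZVP//B3LYP-D3(BJ)/def2-SVP in the gas phase and the energies are given in electronic energy, unless something else is named; a barrier is counted from the reactant at its lowest located minimum. How do the five climbs line up? In rising order of the barrier in electronic energy above the reactant at its lowest located minimum at ωB97M-V/def2-TZVP//B3LYP-D3(BJ)/def2-SVP in the gas phase: the methoxy member, 11.3 kcal/mol; the phenyl member, 19.1 kcal/mol; the fluoro member, 20.5 kcal/mol; the ethyl member, 25.1 kcal/mol; the cyano member, 26.5 kcal/mol. From one end of that ladder to the other the calculation spans a range of 15.2 kcal/mol between the lowest and the highest value of the barrier in electronic energy above the reactant at its lowest located minimum at ωB97M-V/def2-TZVP//B3LYP-D3(BJ)/def2-SVP in the gas phase in the series.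

Now we can look at one other quantity at a time, beginning with the energy of the whole step. In rising order of the reaction energy in electronic energy between the separate, relaxed molecules of the two sides at ωB97M-V/def2-TZVP//B3LYP-D3(BJ)/def2-SVP in the gas phase: the cyano member, -28.2 kcal/mol, and the phenyl member, -27.6 kcal/mol, and the methoxy member, -27.5 kcal/mol, about the same; the ethyl member, -24.2 kcal/mol; the fluoro member, -22.8 kcal/mol. Does the reaction energy go along with the barrier here?

Among the five members, in four of the seven pairs that differ in both, the lower barrier in electronic energy above the reactant at its lowest located minimum at ωB97M-V/def2-TZVP//B3LYP-D3(BJ)/def2-SVP in the gas phase goes with the lower reaction energy between the separate, relaxed molecules of the two sides, in the other three with the higher: the two do not go one way together; in three further pairs the barrier differs though the reaction energy does not.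

The breaking bond comes next. Among the three members with a carbon bound to C6, the calculation has O2-C6 measuring 1.99 Å at the transition state of the phenyl member, O2-C6 measuring 2.01 Å at the transition state of the ethyl member and O2-C6 measuring 1.95 Å at the transition state of the cyano member. For the two others the optimised structures have O2-C6 measuring 1.95 Å at the transition state of the fluoro member and O2-C6 measuring 1.98 Å at the transition state of the methoxy member.

A length tells us where the atoms are, and to follow the same bond on its way to the product we also need a measure of bonding: bond orders are Wiberg bond orders in the IAO basis, at B3LYP-D3(BJ)/def2-SVP. How much of the way has O2-C6 come at the transition state? O2-C6 has covered 50% of the way to its product bond order at the transition state of the phenyl member, and O2-C6 has covered 49% of the way to its product bond order at the transition state of the ethyl member. For the cyano ring, O2-C6 has covered 44% of the way to its product bond order at the transition state of the cyano member. Turning to the fluoro and methoxy rings, O2-C6 has covered 49% of the way to its product bond order at the transition state of the fluoro member, and O2-C6 has covered 52% of the way to its product bond order at the transition state of the methoxy member.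

Where, then, does the saddle point lie on the path from ring to chain? The transition state is central in all five members.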